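What changes, bond by bond, in these two rearrangements, and what does the calculation find for each on the way to its saddle point?

`[H]/[O+:8]=[C-:11]/[CH:9]=C\C>>CC=[C:9]=[CH:11][OH:8]` is the first reaction. One bond forms in it and one breaks: C11-H9 forms, and C9-H9 breaks. The hydrogen H9 leaves C9 and ends on the neighbouring carbon C11. Two further bonds change their drawn order. C11-O8 drops to a single bond, and C11-C9 rises to a double bond.

`C[C:7](C)([C-:6]=[NH2+:12])[C:4](=O)O>>C[C:7](C)=[C:6]([C:4](=O)O)[NH2:12]` is the second reaction. Here too one bond forms and one breaks: C4-C6 forms, and C4-C7 breaks. The carbon C4 leaves C7 and ends on the neighbouring carbon C6. C6-N12 drops to a single bond, and C6-C7 rises to a double bond.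

Now the molecules themselves. The reactant of the first reaction, `[H]/[O+:8]=[C-:11]/[CH:9]=C\C`, is a chain of four carbons with an oxygen at one end. O8 carries a hydrogen and a positive formal charge. It is drawn with a double bond to C11, which carries a negative formal charge and has no hydrogen of its own. C11 is joined to C9. C9 bears H9 and is doubly bonded to the next carbon of the chain, and that carbon bears one hydrogen and a methyl group. Count the bonds to hydrogen in this drawing: one at O8, one at C9, one at the next carbon and three in the methyl group, six in all. In the product `CC=[C:9]=[CH:11][OH:8]` both formal charges are gone. O8 is now the oxygen of a hydroxyl group, and C11 bears that group and the former H9. C9 has given up its hydrogen and holds two double bonds, one to C11 and one to the carbon that bears the methyl group. Two double bonds sharing one carbon are there at the end and were absent at the start.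

The reactant of the second reaction, `C[C:7](C)([C-:6]=[NH2+:12])[C:4](=O)O`, is built around C7, a carbon with four carbon neighbours: two methyl groups, C4 and C6. C4 is the carbon of a carboxylic acid group. C6 carries a negative formal charge, has no hydrogen, and is drawn with a double bond to N12, which bears two hydrogens and a positive formal charge. The bonds to hydrogen here are three in each methyl group, two at N12 and one at the oxygen of the acid group, nine in all. In the product `C[C:7](C)=[C:6]([C:4](=O)O)[NH2:12]` the formal charges are gone as well. N12 is the nitrogen of an amino group, C6 bears that amino group and the carboxylic acid group, and C7 keeps its two methyl groups and is doubly bonded to C6. Every hydrogen sits on the same atom at the start and at the end.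

At the saddle point of the first reaction C9, H9 and C11 form a ring of three, with O8 outside it. At the saddle point of the second reaction C4, C6 and C7 form a ring of three, with N12 outside it.

Where are the two alike? In both drawings a carbon with a negative formal charge stands next to a heteroatom with a positive one. A group moves onto that carbon from the carbon beside it, the charges vanish, and a new carbon-carbon double bond appears where the group left. They part in several places. What moves is a hydrogen atom in the first reaction and the carbon of a carboxylic acid group in the second. The heteroatom is oxygen in the first reaction and nitrogen in the second. The carbon that gives up its group already holds a double bond in the first reaction and has four single bonds in the second. Read off the two drawings, one or more of the bonds that form or break in the first reaction end at a hydrogen atom, in the second reaction none does; both start from one molecule and end as one.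

Each barrier is counted from the minimum at the reactant end of the path; all stand at ωB97M-V/def2-TZVP on geometries from B3LYP-D3(BJ)/def2-SVP in the gas phase. A frequency calculation at B3LYP-D3(BJ)/def2-SVP gives the zero-point and thermal terms; the temperature is 298.15 K. From electronic energy to free energy, the first reaction's barrier in kcal/mol reads 34.3 (electronic energy), 31.2 (zero-point energy added), 31.2 (enthalpy), 31.2 (free energy, harmonic, 1 atm), 31.2 (free energy, low modes after Grimme, 1 M). The second reaction's barrier in kcal/mol: electronic energy 29.4; with zero-point energy 27.6; enthalpy 27.6; free energy (harmonic, 1 atm) 28.0; free energy (low modes after Grimme, 1 M) 27.8. From 1 atm to 1 M neither free-energy barrier moves: in each reaction one species becomes one saddle point. The low modes' treatment after Grimme moves the first reaction's barrier by about 0.0 and the second's by about -0.3 kcal/mol in the last step, apart from the standard state.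

For the hydrogen that goes from C9 to C11, -3.1 kcal/mol is the first reaction's zero-point step; the 830 reactions from one molecule, where a hydrogen goes from carbon to carbon, have a median of -3.7, with the first tenth at -5.2 and the last at -2.7 kcal/mol: it lies between the two tenths. Where the carboxylic acid group goes from C7 to C6, the second reaction's zero-point step, -1.8 kcal/mol, lies between the first and the last tenth of the 665 reactions from one molecule with no hydrogen among the atoms whose bonds form or break, whose changing bonds close a ring of three: median -1.8, first and last tenth -2.6 and -1.0 kcal/mol. Hydrogen shift and carbon shift side by side: adding zero-point energy moves the first reaction's barrier by -3.1 and the second reaction's by -1.8 kcal/mol: the first reaction's step is the lower by 1.3 kcal/mol. Among the bonds to hydrogen, C9-H9 is the one that breaks, and the first reaction has six modes above 2,500 cm-1 in the reactant and five at the saddle point; the second has nine and nine; in both the first count equals the number of bonds to hydrogen atoms. The calculation sorts the motions of each molecule, and of the two zero-point steps the modes above 2,500 cm-1 give -4.4 in the first reaction and +0.3 kcal/mol in the second, 4.7 kcal/mol apart, the lower in the first reaction; all other modes together give +1.3 in the first and -2.1 kcal/mol in the second. Pairs built like ours have been counted too: as in 79 of 100 pairs of this kind, the reaction with a hydrogen among the atoms whose bonds form or break has the lower zero-point step. The modes above 2,500 cm-1 are the stretches of the bonds to hydrogen; in the first reaction the hydrogen whose bond breaks has no such stretch at the saddle point, and that stretch's zero-point energy comes off the barrier. For the hydrogen shift and the shift of the carboxylic acid group, the first reaction's barrier is the higher in both: by 4.9 kcal/mol in electronic energy and by 3.4 kcal/mol in free energy (low modes after Grimme, 1 M), a gap narrower by 1.5 kcal/mol.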